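`O=[C:2]1[CH:9]=[C:5](C(F)(F)F)[C@@H:8]1c1ccoc1`

Start with the four-membered ring on the left and walk round it with me. What sits on each carbon? C2 carries the carbonyl oxygen. C9 carries one hydrogen and is double-bonded to C5. C5 carries the trifluoromethyl group. C8 carries one hydrogen and a furan ring, and it is bonded to both C5 and C2. Written out with its labels, the step is `O=[C:2]1[CH:9]=[C:5](C(F)(F)F)[C@@H:8]1c1ccoc1>>O=[C:2]=[CH:9]/[C:5](C(F)(F)F)=[CH:8]/c1ccoc1`.

The step drawn here, read from left to right, is an electrocyclic ring opening of a cyclobutenone to a vinylketene.

Now compare the two sides atom by atom. C2-C8 breaks, so the ring opens. C2-C9 rises to a double bond, and C5-C8 rises to a double bond. C9-C5 drops to a single bond. The saddle point and the minima on both sides were optimised at B3LYP-D3(BJ)/def2-SVP, and you will also meet two single-point levels on those geometries. So what is open? How high is the barrier at each level, and how far does the number differ from level to level?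

For the energies of this case, the level is B3LYP-D3(BJ)/def2-SVP in the gas phase and the energies are given in electronic energy, unless something else is named; a barrier is counted from the minimum at the reactant end of the path. How high is the barrier, then? The calculation gives a barrier in electronic energy above the minimum at the reactant end of the path at B3LYP-D3(BJ)/def2-SVP in the gas phase that comes to 19.6 kcal/mol. Next in line is M06-2X/6-311+G(d,p), a single point. It yields a barrier in electronic energy above the minimum at the reactant end of the path at M06-2X/6-311+G(d,p)//B3LYP-D3(BJ)/def2-SVP in the gas phase that comes to 23.1 kcal/mol. Then comes ωB97X-D/def2-TZVP, also a single point. Here the saddle point carries a barrier in electronic energy above the minimum at the reactant end of the path at ωB97X-D/def2-TZVP//B3LYP-D3(BJ)/def2-SVP in the gas phase that comes to 24.3 kcal/mol.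

What about the two ends of the path, the closed ring and the open chain? Take the levels in the same order. For the opening of the ring you find a reaction energy of -7.0 kcal/mol in electronic energy between the minima at the two ends of the path at B3LYP-D3(BJ)/def2-SVP in the gas phase. Beside it stands a reaction energy of -5.4 kcal/mol in electronic energy between the minima at the two ends of the path at M06-2X/6-311+G(d,p)//B3LYP-D3(BJ)/def2-SVP in the gas phase. The third entry is a reaction energy of -2.5 kcal/mol in electronic energy between the minima at the two ends of the path at ωB97X-D/def2-TZVP//B3LYP-D3(BJ)/def2-SVP in the gas phase.

Now back to the barrier. How far does each single point lie from the number at the geometry's own level? Keep the same order once more, and look at the sign of each shift as you go. Going from B3LYP-D3(BJ)/def2-SVP to M06-2X/6-311+G(d,p)//B3LYP-D3(BJ)/def2-SVP, in electronic energy in the gas phase, raises the barrier, counted from the minimum at the reactant end of the path, by 3.5 kcal/mol. For the remaining level, going from B3LYP-D3(BJ)/def2-SVP to ωB97X-D/def2-TZVP//B3LYP-D3(BJ)/def2-SVP, in electronic energy in the gas phase, raises the barrier, counted from the minimum at the reactant end of the path, by 4.7 kcal/mol.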